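The bonds to make and break can be read from the labels in `c1ccc(C[C:2]2=[CH:6][CH:9]=[CH:1][CH2:3][S:4]2)cc1>>c1ccc(C[C:2](=[S:4])/[CH:6]=[CH:9]\[CH:1]=[CH2:3])cc1`: S4-C3 breaks, and no two atoms that stand apart on the left become bonded on the right. As drawn, from left to right, this step is a six-electron ring opening of a 2H-thiopyran, in which the bond from sulfur to the saturated ring carbon breaks, to an open-chain thiocarbonyl compound with a cis middle double bond. On the left is a six-membered ring of five carbons and one sulfur, carrying two double bonds joined through a single bond. Sulfur is S4, held by C2 and C3. The ring double bonds are C6-C2 and C1-C9, and C9-C6 is the single bond between them. C2 carries the benzyl group and no hydrogen, C3 is a methylene with two hydrogens, and C6, C9 and C1 carry one hydrogen each. On the right the six ring atoms form an open chain with S4 at one end and C3 at the other. S4-C2 rises to a double bond, C6-C2 drops to a single bond, C9-C6 rises to a double bond, C1-C9 drops to a single bond, and C3-C1 rises to a double bond. The sulfur of the product is bonded to C2 alone, and C3 is the methylene end of a vinyl group standing on C9. The benzyl group on C2 now stands beside a carbon-sulfur double bond. The comparison is of electronic energies in the gas phase; reaction energies are differences between the reactant and the product, each at its lowest located minimum; both levels are run on one set of geometries, from B3LYP-D3(BJ)/def2-SVP. For this step the calculation gives a reaction energy of 14.1 kcal/mol at B3LYP-D3(BJ)/def2-SVP and of 20.0 kcal/mol at ωB97M-V/def2-TZVP; that is a shift of +5.9 kcal/mol. Within the class, over 290 counted steps, the median shift is +5.6 kcal/mol, with eight of ten between +3.8 kcal/mol and +7.0 kcal/mol; this step is among those counted and lies inside that span. Given a further step of the class, add 5.6 kcal/mol to its reaction energy at B3LYP-D3(BJ)/def2-SVP to estimate the one at ωB97M-V/def2-TZVP, with a margin of 1.8 kcal/mol, that span's farthest reach from its median; such a margin covers the move from one level to the other and says nothing of the error left at the second. Worked on this step, 14.1 kcal/mol plus 5.6 kcal/mol makes 19.7 kcal/mol; the value computed at ωB97M-V/def2-TZVP is 20.0 kcal/mol, 0.3 kcal/mol away, inside the margin.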